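`C/[N+:6]([O-:9])=[CH:7]/c1ccccc1F.FC(F)C[C:8]#[CH:2]`

Let us begin with the ring of five reacting atoms at the saddle point: N6, O9, C2, C8 and C7. Here is the step on the board: `C/[N+:6]([O-:9])=[CH:7]/c1ccccc1F.FC(F)C[C:8]#[CH:2]>>C[N:6]1[O:9][CH:2]=[C:8](CC(F)F)[C@H:7]1c1ccccc1F`. The step drawn here, read from left to right, is a 1,3-dipolar cycloaddition of a nitrone to an alkyne.

Let us read the left side. N6 carries a methyl group and a formal positive charge, O9 carries a formal negative charge, and C7 is double-bonded to N6 and bears the fluorinated phenyl ring. In the second molecule, C2 is the terminal carbon of the triple bond, and C8 bears the chain that ends in the two fluorine atoms.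

Now the right side. Two bonds form, C7-C8 and O9-C2, and N6, O9, C2, C8 and C7 make up a ring of five atoms in the product. C7-N6 drops to a single bond. C8-C2, a triple bond on the left, is a double bond on the right.

The saddle point and the minima on both sides were optimised at B3LYP-D3(BJ)/def2-SVP, and every other level here is a single point on those geometries. How high is the barrier at each level? What is the reaction energy at each? How far does each level stand from the geometry's own?

The level is B3LYP-D3(BJ)/def2-SVP in the gas phase, the energies are given in electronic energy and a barrier is counted from the separated molecules, unless something else is named. This saddle point carries a barrier that comes to 9.2 kcal/mol in electronic energy above the separated molecules at B3LYP-D3(BJ)/def2-SVP in the gas phase. The step as a whole comes with a reaction energy of -45.4 kcal/mol in electronic energy between the separate, relaxed molecules of the two sides at B3LYP-D3(BJ)/def2-SVP in the gas phase.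

The next single point keeps the basis set of the geometry's level. Here we write down a barrier that comes to 19.0 kcal/mol in electronic energy above the separated molecules at B3LYP/def2-SVP//B3LYP-D3(BJ)/def2-SVP in the gas phase. Beside it goes a reaction energy of -36.8 kcal/mol in electronic energy between the separate, relaxed molecules of the two sides at B3LYP/def2-SVP//B3LYP-D3(BJ)/def2-SVP in the gas phase. How large is the shift? In electronic energy in the gas phase, the change from B3LYP-D3(BJ)/def2-SVP to B3LYP/def2-SVP//B3LYP-D3(BJ)/def2-SVP raises the barrier, counted from the separated molecules, by 9.8 kcal/mol.

The remaining single point changes both the functional and the basis set. Its entry for the saddle point is a barrier that comes to 10.7 kcal/mol in electronic energy above the separated molecules at M06-2X/6-31G(d)//B3LYP-D3(BJ)/def2-SVP in the gas phase. For the whole step we note a reaction energy of -52.1 kcal/mol in electronic energy between the separate, relaxed molecules of the two sides at M06-2X/6-31G(d)//B3LYP-D3(BJ)/def2-SVP in the gas phase. And the shift on this line of the board? In electronic energy in the gas phase, the change from B3LYP-D3(BJ)/def2-SVP to M06-2X/6-31G(d)//B3LYP-D3(BJ)/def2-SVP raises the barrier, counted from the separated molecules, by 1.5 kcal/mol. Outside that comparison, ωB97M-V/def2-TZVP, which benchmarks usually find more accurate, gives this step a barrier of 14.7 kcal/mol and a reaction energy of -47.4 kcal/mol on the same geometries.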